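A: The forecaster thought of one bond on seeing `COC(=O)Oc1cc[c:1](-[c:4]2[n:9][o:2][c:8](=O)[o:3]2)o1>>COC(=O)Oc1cc[c:1]([N:9]=[C:4]=[O:3])o1.O=[C:8]=[O:2]`: N9-O2, which it expected to stretch first and most.

B: Before the reasoning, what does the drawing itself show?

A: As drawn, from left to right, this step is a loss of carbon dioxide from a dioxazolone to an isocyanate (the Lossen type).

B: Which atoms are involved?

A: A five-membered ring holds C4, N9, O2, C8 and O3, and the furan carbon C1 is bonded to C4. C1-N9 forms, while C1-C4, N9-O2 and C8-O3 break. C8 leaves with O2 as carbon dioxide, and C4 keeps O3 while N9 takes up C1.

B: How did the forecaster connect those changes?

A: The forecaster reasoned that cleaving N9-O2 would leave an electron-poor nitrogen that pulls C1 toward itself. It expected the C1-C4 stretch to trail that cleavage, since the migration should lag behind it.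

B: And C8-O3?

A: The forecaster expected that bond to be elongated but unbroken at the transition state, since carbon dioxide should finish leaving once the ring has opened.

B: What about the height of the barrier?

A: The forecaster reasoned that the furan oxygen would stabilise positive character on C1. That should cheapen the bridging arrangement and bring the barrier below that of a plain alkyl group.

B: And the overall look of the transition state?

A: The forecaster judged that one bond would be essentially broken, another partly broken and the new one only forming. It concluded that the transition state would be central.

B: Now the calculation. Start with C1-C4.

A: The calculation starts with a C1-C4 distance of 1.44 Å at the reactant end of the path and reaches a C1-C4 distance of 1.49 Å at the transition state. The forecast of 1.62 Å for C1-C4 proved 0.13 Å too long, which counts as a hit.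

B: Next, C8-O3.

A: The path runs from a C8-O3 distance of 1.39 Å at the reactant end of the path to a C8-O3 distance of 1.96 Å at the transition state. The forecast of 1.75 Å for C8-O3 proved 0.21 Å too short.

B: What of the other two bonds?

A: The ring bond runs from an N9-O2 distance of 1.41 Å at the reactant end of the path to an N9-O2 distance of 1.95 Å at the transition state. The forming bond shows a C1-N9 distance of 2.07 Å and ends with a C1-N9 distance of 1.36 Å at the product end of the path.

B: How far has each bond come?

A: By bond order is meant the Wiberg bond order in the IAO basis, by charge the IAO charge, at B3LYP-D3(BJ)/def2-SVP. On that measure, N9-O2 stands at 65% of its change in bond order at the transition state, and C8-O3 stands at 69% of its change in bond order. Of the other two, C1-N9 stands at 19% of its change in bond order, and C1-C4 stands at 18% of its change in bond order.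

B: And over all four?

A: On average the four forming and breaking bonds stand at 43% of their change in bond order. The blind forecast that the transition state would be central holds: the transition state is central.

B: What is the sequence along the path?

A: Along the path C8-O3 and N9-O2 change together. Along the path N9-O2 changes before C1-C4. The path runs in one stage.

B: What do the remaining ring bonds look like at that point?

A: The optimised structure has C4-O3 with a bond order of 1.43 at the transition state and O2-C8 with a bond order of 1.61.

B: And the ring oxygens?

A: The ring has a charge of -0.29 e on O3 at the reactant end of the path and then a charge of -0.44 e on O3 at the transition state. The other ring oxygen has a charge of -0.21 e on O2 at the reactant end of the path and then a charge of -0.33 e on O2 at the transition state.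

B: That leaves the energies. How do the two sides of the step compare?

A: Unless the sentence names something else, read every energy as electronic energy at ωB97M-V/def2-TZVP on geometries from B3LYP-D3(BJ)/def2-SVP in the gas phase and every barrier as measured from the reactant at its lowest located minimum. The step carries a reaction energy of -39.2 kcal/mol at ωB97M-V/def2-TZVP//B3LYP-D3(BJ)/def2-SVP in the gas phase, in electronic energy, between the separate, relaxed molecules of the two sides.

B: And the climb to the transition state?

A: The calculation gives a 43.1 kcal/mol barrier at ωB97M-V/def2-TZVP//B3LYP-D3(BJ)/def2-SVP in the gas phase, in electronic energy, above the reactant at its lowest located minimum. The blind forecast of 31.0 kcal/mol for the barrier in electronic energy above the reactant at its lowest located minimum at ωB97M-V/def2-TZVP//B3LYP-D3(BJ)/def2-SVP in the gas phase proved 12.1 kcal/mol too low.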